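`O=[C:6]=[C:8](F)F.CC[C:2]#[C:7]Cl`

Student: If I replace the cyclobutyl group on the alkyne by chlorine, what changes in the step that closes the ring?

Tutor: Where in the transition state does the replacement on C7 show up? Let us begin with the drawing, for the chloro member: `O=[C:6]=[C:8](F)F.CC[C:2]#[C:7]Cl>>CC[C:2]1=[C:7](Cl)[C:6](=O)[C:8]1(F)F`. The two partners are `O=[C:6]=[C:8](F)F` and `CC[C:2]#[C:7]Cl`. The product `CC[C:2]1=[C:7](Cl)[C:6](=O)[C:8]1(F)F` holds a four-membered ring. Reading the labels, C8 of the fluorinated partner bonds to C2 of the alkyne, and C6 bonds to C7, so two bonds form, C8-C2 and C6-C7. The cyclobutyl member has the same fluorinated partner, with `CC[C:2]#[C:7]C1CCC1` as the alkyne, and its product is `CC[C:2]1=[C:7](C2CCC2)[C:6](=O)[C:8]1(F)F`. Only the group on C7 differs: chlorine in one member, a cyclobutyl ring in the other. The change therefore sits directly on an atom that gains a bond, and next to C2, the carbon that gains the other new bond.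

Three things are open. How high is the barrier in each member? How long is each new bond at the transition state? What charge does C7 carry there?

Begin with the barrier. For the energies, unless something else is named, barriers are counted from the complex of the two partners and given in electronic energy, in the gas phase, at ωB97M-V/def2-TZVP//B3LYP-D3(BJ)/def2-SVP. For this pair of alkynes, going from the cyclobutyl member to the chloro member raises the barrier in electronic energy above the complex of the two partners at ωB97M-V/def2-TZVP//B3LYP-D3(BJ)/def2-SVP in the gas phase by 4.6 kcal/mol, from 5.6 kcal/mol to 10.2 kcal/mol.

Now the transition states, where bond orders are Wiberg bond orders in the IAO basis and charges are IAO charges, at B3LYP-D3(BJ)/def2-SVP. Take C6-C7, the bond made at the atom that carries the group: C6-C7 at the transition state of the cyclobutyl member, 1.91 Å, is shorter than that bond at the transition state of the chloro member, 1.98 Å. Then comes C8-C2, made at the neighbour of C7: C8-C2 at the transition state of the cyclobutyl member, 2.74 Å, is shorter than that bond at the transition state of the chloro member, 2.78 Å. Which of the two has come further within each member? At the transition state of the cyclobutyl member, C8-C2 is less advanced than C6-C7, and at the transition state of the chloro member, C8-C2 is less advanced than C6-C7. Where does each saddle point stand along the path? The transition state is early in both members.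

C7 itself carries the group, and the charge on C7 at the transition state of the chloro member, -0.10 e, is more negative than that at the transition state of the cyclobutyl member, -0.01 e. For the other three reacting carbons, the two members are about the same in the charge on C8, the charge on C6 and the charge on C2, all at the transition state. The path ends at the drawn products, and the reaction energy in electronic energy between the minima at the two ends of the path at ωB97M-V/def2-TZVP//B3LYP-D3(BJ)/def2-SVP in the gas phase for the cyclobutyl member, -70.9 kcal/mol, is higher than that for the chloro member, -77.6 kcal/mol.

Does the C6-C7 distance at the transition state go along with the barrier here?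

In this pair the lower barrier in electronic energy above the complex of the two partners at ωB97M-V/def2-TZVP//B3LYP-D3(BJ)/def2-SVP in the gas phase goes with the shorter C6-C7 distance at the transition state.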